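Question: for the rearrangement `N[C:9](=O)[CH:7](O)[CH:1]=[O:8]>>N[C:9](=O)[O:8]/[CH:1]=[CH:7]/O`, which bonds change between which labelled atoms, and how far and which way is its barrier corrected? In the reactant, C7 bears a hydroxyl group and one hydrogen and stands between two carbonyl carbons: C1, the aldehyde carbon with its hydrogen and its double bond to O8, and C9, the carbon of a primary amide group, which holds an amino group and a doubly bound oxygen. What changes in this step is this: a carbon-oxygen bond forms, a carbon-carbon bond breaks, a carbon-carbon single bond becomes a double bond and a carbon-oxygen double bond becomes a single bond; the class of this step holds steps that start from one molecule, taken from two public data sets and computed anew, that share one pattern of such changes with it. For the class it counts which bonds change and which of them share an atom, nothing else in the molecule; no member has more than 10 non-hydrogen atoms. The reactant is one open-chain molecule whose three carbons run C9, C7, C1. C9-C7 breaks, and the amide carbon C9 loses its link to the middle carbon of that chain. C9-O8 forms, the new bond from that same carbon to the aldehyde oxygen. C1-O8 drops to a single bond and C1-C7 rises to a double bond. At the saddle point the reacting atoms C9, C7, C1 and O8 form a ring of four atoms. The product is a carbamate, and what is new in it is the carbon-carbon double bond and the oxygen bridge: O8 now joins C1 to C9 through two single bonds, C9 bears the amino group, its doubly bound oxygen and O8, and C1 and C7 each carry one hydrogen and one oxygen on the double bond, drawn with those two oxygens trans. In this class one molecule passes through the saddle point; its barriers here are measured from the minimum at the reactant end of the path, at B3LYP-D3(BJ)/def2-SVP, on that level's own geometries and harmonic frequencies, the gas ideal at 1 atm, 298.15 K. From electronic to Gibbs free energy a barrier adds three changes: zero-point energy, thermal enthalpy, and entropy times minus the temperature. This step's barrier goes from 74.4 kcal/mol in electronic energy to 72.9 kcal/mol in free energy: by -1.5 kcal/mol. 244 steps of the class are counted: their median correction is -1.8 kcal/mol, and four of five run from -3.2 kcal/mol to -0.4 kcal/mol; this step's correction lies inside that range. On a further step of the class take 1.8 kcal/mol off the electronic barrier and keep a margin of 1.4 kcal/mol: that held in at least four of five counted steps. The rule's answer for this step is 72.6 kcal/mol, the calculated barrier 72.9 kcal/mol; they part by 0.3 kcal/mol: inside the margin.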